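Exam question: for the step `C1CCCC[C@H]2N(c3nc4c(o3)cccn4)C(N[C@H:3]21)=O.C1(c2ccccc2C([N:6]1[O:8])=O)=O>>C1[C@@H]2[C:3](NC(N2c2nc3c(cccn3)o2)=O)CCCC1.[OH:8][N:6]1C(c2ccccc2C1=O)=O`, how long are the reacting bonds at the transition state, and what does the step cost in energy?

How high is the barrier that H3 meets between C3 and O8? The reaction is a hydrogen atom transfer to the phthalimide N-oxyl radical.

The substrate fuses a five-membered ring, which holds the carbonyl group, to a seven-membered carbon ring. One fusion atom, C3, bears H3 and is bonded to the ring nitrogen that carries a hydrogen. The neighbouring fusion carbon bears the other ring nitrogen, which carries the fused bicyclic group. The phthalimide oxyl has a five-membered ring with two carbonyl groups. Its nitrogen, N6, is bonded to both carbonyl carbons and to O8. The C3-H3 bond breaks and the H3-O8 bond forms, and the product drawn from the substrate has C3 as a radical centre with three neighbours.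

In the substrate, the bond to be broken has C3-H3 of length 1.09 Å in the path's first minimum. How long are C3-H3 and H3-O8 in the transition state? The calculation finds lengths of 1.26 Å for H3-O8 and 1.28 Å for C3-H3 in the transition structure. Bonded to O8, H3 has H3-O8 measuring 0.99 Å in the path's last minimum.

How long is N6-O8, the bond that holds the oxygen receiving H3, across the step? The optimised structures have N6-O8 measuring 1.25 Å at the reactant end of the path, an N6-O8 distance of 1.32 Å in the transition structure and an N6-O8 distance of 1.36 Å at the end of the path.

Now the energies: gas-phase electronic energy is meant, counted from the complex of the two partners. A neural network potential named OrbMol v2 gave the energies and geometries. The potential imitates ωB97M-V with def2-TZVPD. A small network taught on like steps at the potential's target DFT level adjusted the electronic energies and left the geometries unchanged. For this step the calculation returns a barrier that comes to 20.1 kcal/mol. Where does the step finish? The two sides are separated by a reaction energy of 10.5 kcal/mol from start to end of the path, the products staying together as one complex. The start is one located arrangement of the partners, in one conformer, which need not be the lowest. Electronic energies include no zero-point energy, and a hydrogen moves in this step.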